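I start from the drawing: `Clc1ccc([C:5]#[N+:3][S-:6])cc1.Br[C:4]#[CH:9]>>Clc1ccc(-[c:5]2[n:3][s:6][cH:9][c:4]2Br)cc1`. C5 carries a chlorophenyl ring. N3 sits between C5 and S6. N3 bears a formal positive charge and S6 a formal negative one. C4 carries the bromine and C9 carries a hydrogen. Partner A is `[S-:6][N+:3]#[C:5]c1ccc(Cl)cc1`, which bears N3, C5 and S6, and partner B is `[CH:9]#[C:4]Br`, which bears C4 and C9. Two bonds must form: C5-C4 and S6-C9. The drawn product holds a five-membered ring with one nitrogen and one sulfur in it. The step drawn here, read from left to right, is a 1,3-dipolar cycloaddition of a nitrile sulfide to an alkyne.

Now the expectations from the structures. One would expect S6 to be the nucleophilic end of partner A. C5 should be the electrophilic end, helped by the chlorophenyl ring. The forecaster reasoned that bromine would let C4 tolerate anionic character. It reasoned that C9 would then be the carbon a nucleophile prefers. The forecaster concluded that S6-C9 should be further along than C5-C4 at the transition state. It argued that sulfur bonds should be long, so S6-C9 should stay the longer distance in absolute terms. It guessed a length for each of the two. The forecaster thought partner A should be a reactive dipole with a small frontier-orbital gap. It thought the polarised partner B should suit such a dipole. The forecaster guessed a value for the barrier from those two points.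

I go to the saddle point now. Along the path the bonds change in one stage. The optimised structure has lengths of 2.39 Å for C5-C4 and 2.67 Å for S6-C9 at the transition state. The forecast of 2.28 Å for C5-C4 is 0.11 Å shorter than the calculated value and counts as a hit. The forecast of 2.42 Å for S6-C9 is 0.25 Å shorter than the calculated value. I hold these against the ring in the product, with C5-C4 measuring 1.45 Å at the product end of the path and S6-C9 measuring 1.72 Å.

Distances are one measure, and I want a second. Charges are IAO charges and bond orders are Wiberg bond orders in the IAO basis, at B3LYP-D3(BJ)/def2-SVP. So I ask how far each forming bond has come. The saddle point has a bond order of 0.20 for C5-C4 at the transition state and a bond order of 0.25 for S6-C9. C5-C4 has covered 17% of the way to its product bond order, and S6-C9 has covered 20% of the way to its product bond order. The blind forecast that S6-C9 would be further along than C5-C4 at the transition state does not hold: at the transition state, S6-C9 and C5-C4 are about equally far along. The two forming bonds have made 18% of their change in bond order on average at the transition state, and this is an early transition state. On the two multiple bonds of the partners I read a bond order of 2.19 for C5-N3 at the transition state and a bond order of 2.59 for C4-C9.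

Which partner gives electrons? Partner A has given up 0.10 e of charge at the transition state, and partner B has taken up 0.10 e of charge at the transition state.

Energies next. The level is ωB97M-V/def2-TZVP//B3LYP-D3(BJ)/def2-SVP in the gas phase and the energies are given in electronic energy, unless something else is named; a barrier is counted from the complex of the two partners. What does it cost to bend each partner into shape? The electronic distortion energy of partner A at B3LYP-D3(BJ)/def2-SVP in the gas phase, 11.7 kcal/mol, is larger than that of partner B, 10.6 kcal/mol. Against that cost stands an electronic interaction energy of -14.8 kcal/mol between the two distorted partners at the transition state at B3LYP-D3(BJ)/def2-SVP in the gas phase.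

How high is the barrier? In the calculation, keeping the structures of the saddle point and of the minima on both sides as B3LYP-D3(BJ)/def2-SVP gave them, the barrier in electronic energy above the complex of the two partners in the gas phase is 14.8 kcal/mol at B3LYP-D3(BJ)/def2-SVP, 15.9 kcal/mol at B3LYP/6-31G(d), 18.0 kcal/mol at ωB97X-D/def2-SVP, 18.8 kcal/mol at ωB97X-D/def2-TZVP and 17.0 kcal/mol at ωB97M-V/def2-TZVP. The blind forecast of 11.0 kcal/mol for the barrier in electronic energy above the complex of the two partners at ωB97M-V/def2-TZVP//B3LYP-D3(BJ)/def2-SVP in the gas phase lies 6.0 kcal/mol under the calculated value.

Where does the step end? The path finishes with a reaction energy of -84.8 kcal/mol in electronic energy between the minima at the two ends of the path at ωB97M-V/def2-TZVP//B3LYP-D3(BJ)/def2-SVP in the gas phase.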